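Two bonds have to change in `COC[C:9](c1ccoc1)=[O+:8][BH3-:7]>>COC[C@H:9](c1ccoc1)[O:8][BH2:7]`: H7-C9 forms and B7-H7 breaks. The step drawn here, read from left to right, is a hydride shift from boron to carbon in the Lewis adduct of a borane and a carbonyl compound. In the drawn reactant, O8 carries a formal positive charge and B7 a formal negative one, while C9 bears the furan ring, a methoxymethyl group and the double bond to O8. In the drawn product both formal charges are gone, C9-O8 drops to a single bond, and the former H7 stands on C9. O8 is joined to B7 in both drawings.

How high is the saddle point between these two structures? From which point is that height counted? And how far does the number move when the level of theory or the surrounding medium is changed?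

Any answer needs a convention: energies are given in electronic energy at ωB97M-V/def2-TZVP//B3LYP-D3(BJ)/def2-SVP in the gas phase, unless something else is named, and a barrier is counted from the reactant at its lowest located minimum. For the passage of H7 from B7 to C9, the calculation arrives at a 15.2 kcal/mol barrier in electronic energy above the reactant at its lowest located minimum at ωB97M-V/def2-TZVP//B3LYP-D3(BJ)/def2-SVP in the gas phase. The reactant end of the path is a minimum as well, and it serves as a starting point of its own. Counted from it, the same saddle point stands as a 13.3 kcal/mol barrier in electronic energy above the minimum at the reactant end of the path at ωB97M-V/def2-TZVP//B3LYP-D3(BJ)/def2-SVP in the gas phase.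

Next comes the level of theory, with the geometries held fixed. The barrier in electronic energy above the reactant at its lowest located minimum in the gas phase, always with the saddle point and the minima on both sides as optimised at B3LYP-D3(BJ)/def2-SVP, comes to 17.4 kcal/mol at B3LYP-D3(BJ)/def2-SVP, 15.8 kcal/mol at PBE0-D3(BJ)/def2-SVP, 15.4 kcal/mol at ωB97X-D/6-311+G(d,p), 16.1 kcal/mol at ωB97X-D/def2-SVP and 15.2 kcal/mol at ωB97M-V/def2-TZVP. Each value can also be read against the level of the geometries: going from B3LYP-D3(BJ)/def2-SVP to PBE0-D3(BJ)/def2-SVP//B3LYP-D3(BJ)/def2-SVP, in electronic energy in the gas phase, lowers the barrier, counted from the reactant at its lowest located minimum, by 1.6 kcal/mol. Along the same line, going from B3LYP-D3(BJ)/def2-SVP to ωB97X-D/def2-SVP//B3LYP-D3(BJ)/def2-SVP, in electronic energy in the gas phase, lowers the barrier, counted from the reactant at its lowest located minimum, by 1.3 kcal/mol, and going from B3LYP-D3(BJ)/def2-SVP to ωB97X-D/6-311+G(d,p)//B3LYP-D3(BJ)/def2-SVP, in electronic energy in the gas phase, lowers the barrier, counted from the reactant at its lowest located minimum, by 2.0 kcal/mol.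

The medium comes last. For one solvent, going from the gas phase to a conductor-like polarizable continuum model of toluene at B3LYP-D3(BJ)/def2-SVP, in electronic energy, raises the barrier, counted from the reactant at its lowest located minimum, by 1.1 kcal/mol, and going from the gas phase to the SMD (solvation model based on density) continuum model of toluene at B3LYP-D3(BJ)/def2-SVP, in electronic energy, raises the barrier, counted from the reactant at its lowest located minimum, by 1.3 kcal/mol. For the other, going from the gas phase to a conductor-like polarizable continuum model of acetonitrile at B3LYP-D3(BJ)/def2-SVP, in electronic energy, raises the barrier, counted from the reactant at its lowest located minimum, by 2.1 kcal/mol, and going from the gas phase to the SMD (solvation model based on density) continuum model of acetonitrile at B3LYP-D3(BJ)/def2-SVP, in electronic energy, raises the barrier, counted from the reactant at its lowest located minimum, by 2.6 kcal/mol.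

What remains is where the step leads, the product `BO[C@H](COC)c1ccoc1`. The step has a reaction energy of -30.0 kcal/mol in electronic energy between the minima at the two ends of the path at ωB97M-V/def2-TZVP//B3LYP-D3(BJ)/def2-SVP in the gas phase. The path shows a reaction energy of -27.5 kcal/mol in electronic energy between the minima at the two ends of the path at B3LYP-D3(BJ)/def2-SVP in the gas phase.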